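Which bonds have to be made and broken in `CC(C)[C:9]#[CH:7].C[B:2](C)[Cl:8]>>CC(C)/[C:9](=[CH:7]/[Cl:8])[B:2](C)C`? C9-B2 forms, C7-Cl8 forms and B2-Cl8 breaks. C9-C7, drawn triple on the left, stands double on the right. C9 bears the isopropyl group and C7 its one hydrogen, so boron ends on the substituted carbon and chlorine on the terminal one. The step drawn here, read from left to right, is a haloboration of an alkyne, boron and the halogen adding to one side over four centres.

A barrier for this step needs three answers before it means anything. Which kind of energy is quoted? From which zero is it counted? Which level of theory produced it? And how far apart do the possible numbers lie?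

A starting convention has to be named: what follows is electronic energy at ωB97M-V/def2-TZVP on geometries from B3LYP-D3(BJ)/def2-SVP in the gas phase, with each barrier counted from the separated molecules, wherever nothing else is named. On that convention, the step has a 19.4 kcal/mol barrier in electronic energy above the separated molecules at ωB97M-V/def2-TZVP//B3LYP-D3(BJ)/def2-SVP in the gas phase.

What does the zero-point energy do to that figure? The same saddle point carries a 20.8 kcal/mol barrier in electronic energy with zero-point energy above the separated molecules at ωB97M-V/def2-TZVP//B3LYP-D3(BJ)/def2-SVP in the gas phase.

Then come the thermal terms. The enthalpy of activation is the enthalpy of the saddle point minus the enthalpy of the separated reactants, each being the electronic energy plus the zero-point energy, the thermal energy and the pressure-volume term. For this step the calculation reports a 20.0 kcal/mol barrier in enthalpy above the separated molecules at ωB97M-V/def2-TZVP//B3LYP-D3(BJ)/def2-SVP in the gas phase.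

Where does free energy place the saddle point? With every low mode treated as harmonic, the step carries a 33.7 kcal/mol barrier in free energy (harmonic, 1 atm) above the separated molecules at ωB97M-V/def2-TZVP//B3LYP-D3(BJ)/def2-SVP in the gas phase. How much hangs on that treatment of the low modes? The alternative treatment brings a 34.0 kcal/mol barrier in free energy (low modes after Grimme, 1 atm) above the separated molecules at ωB97M-V/def2-TZVP//B3LYP-D3(BJ)/def2-SVP in the gas phase.

And the standard state, the last choice in this series? The changed standard state brings a 31.9 kcal/mol barrier in free energy (harmonic, 1 M) above the separated molecules at ωB97M-V/def2-TZVP//B3LYP-D3(BJ)/def2-SVP in the gas phase. For the other treatment of the low modes it brings a 32.1 kcal/mol barrier in free energy (low modes after Grimme, 1 M) above the separated molecules at ωB97M-V/def2-TZVP//B3LYP-D3(BJ)/def2-SVP in the gas phase.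

Everything so far rests on one method. What happens when the method changes and the structures stay fixed? Level after level on the same structures (the saddle point and the minima on both sides, from B3LYP-D3(BJ)/def2-SVP), the barrier in electronic energy above the separated molecules in the gas phase reads 16.3 kcal/mol at B3LYP-D3(BJ)/def2-SVP, 20.5 kcal/mol at M06-2X/6-311+G(d,p), 18.1 kcal/mol at M06-2X/6-31G(d), 21.5 kcal/mol at M06-2X/def2-TZVP and 19.4 kcal/mol at ωB97M-V/def2-TZVP.

Each of these can be held against the geometry's own level, the reference for three shifts. For the first of the three, in electronic energy in the gas phase, the change from B3LYP-D3(BJ)/def2-SVP to M06-2X/6-31G(d)//B3LYP-D3(BJ)/def2-SVP raises the barrier, counted from the separated molecules, by 1.8 kcal/mol. For the second, in electronic energy in the gas phase, the change from B3LYP-D3(BJ)/def2-SVP to M06-2X/6-311+G(d,p)//B3LYP-D3(BJ)/def2-SVP raises the barrier, counted from the separated molecules, by 4.2 kcal/mol. For the third, in electronic energy in the gas phase, the change from B3LYP-D3(BJ)/def2-SVP to M06-2X/def2-TZVP//B3LYP-D3(BJ)/def2-SVP raises the barrier, counted from the separated molecules, by 5.2 kcal/mol.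

Where does the step lead? The step has a reaction energy that comes to -6.6 kcal/mol in electronic energy between the minima at the two ends of the path at B3LYP-D3(BJ)/def2-SVP in the gas phase. The path ends with a reaction energy that comes to -4.6 kcal/mol in electronic energy between the minima at the two ends of the path at ωB97M-V/def2-TZVP//B3LYP-D3(BJ)/def2-SVP in the gas phase.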